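The ethyl member: `CC[C:5](=[CH2:8])[CH2:4][N+:6](C)(C)[O-:1]>>CC[C:5]([CH2:8][O:1][N:6](C)C)=[CH2:4]`

The propanoyl member: `CCC(=O)[C:5](=[CH2:8])[CH2:4][N+:6](C)(C)[O-:1]>>CCC(=O)[C:5]([CH2:8][O:1][N:6](C)C)=[CH2:4]`

As drawn, from left to right, either reaction is a [2,3]-Meisenheimer rearrangement of an allylic amine oxide.

One group differs between the two structures: C5 bears an ethyl group in the ethyl member and a propanoyl group in the propanoyl member. Everything else is shared. Each reactant is a tertiary amine oxide: N6 holds two methyl groups, C4 and O1, with a formal plus charge on N6 and a formal minus charge on O1. C4 is a methylene attached to C5, and C5 is double-bonded to the methylene end C8, so C4, C5 and C8 make up the allyl unit. In both reactions C8-O1 forms and C4-N6 breaks. C5-C4 rises to a double bond and C8-C5 drops to a single bond. C5 is the central atom of the allyl unit: it is neither end of a bond that forms or breaks, and it sits directly next to C4 and C8, which both are. In the propanoyl member, the atom attached to C5 is a ketone carbon carrying an ethyl chain. Each product is uncharged: N6 bears its two methyl groups and O1, O1 is bonded to C8, and the alkene runs from C5 to the methylene end C4.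

The level and the medium stay the same throughout: B3LYP-D3(BJ)/def2-SVP, in the gas phase; a gap is called only where it is larger than 1.0 kcal/mol; the geometries come from B3LYP-D3(BJ)/def2-SVP for both kinds of energy, the harmonic frequencies from the same level; a barrier means, for both members, the height above the reactant at its lowest located minimum; for the free energies every molecule counts as an ideal gas at 1 atm and 298.15 K. The ethyl member's barrier stands at 14.9 kcal/mol and the propanoyl member's at 10.0 kcal/mol in electronic energy, a gap of 4.9 kcal/mol with the propanoyl member as the lower. In free energy the barrier is 12.3 kcal/mol for the ethyl member and 9.6 kcal/mol for the propanoyl member: the propanoyl member has the lower barrier, by 2.7 kcal/mol. Going from electronic energy to free energy, the barrier of the ethyl member moves by -2.6 kcal/mol, that of the propanoyl member by -0.4 kcal/mol: the gap (the propanoyl member's barrier less the ethyl member's) goes from -4.9 kcal/mol to -2.7 kcal/mol and so moves by 2.2 kcal/mol. Over 196 counted pairs, made of 103 reactions of this class, by size, the median move is 1.2 kcal/mol for a barrier and 0.6 kcal/mol for a gap, and eight gaps of ten move by 1.0 kcal/mol or less; of the 110 pairs whose gap is called in electronic energy, the order in free energy is the same in 94, the reverse in none and too close to call in 16; this pair is one of those counted. If a further pair of this class is in question, what the gap is in electronic energy serves as the estimate in free energy, and eight of ten stay within 1.0 kcal/mol of that; against a gap's 0.6 kcal/mol, a barrier's own median move is 1.2 kcal/mol: twice as much or more; what is counted is what the change of the kind of energy does to a pair's gap, not the error of the harmonic treatment. The gap of this pair moves by 2.2 kcal/mol, which lies beyond the 1.0 kcal/mol that covers eight cases of ten; the pair's order holds: the propanoyl member has the lower barrier in electronic energy and in free energy.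

How often such an estimate holds was counted on some computed cases of the class; for further cases it may hold less often.

Outside that comparison, on the same geometries, the more reliable ωB97M-V/def2-TZVP gives electronic barriers of 25.3 kcal/mol for the ethyl member and 17.3 kcal/mol for the propanoyl member.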